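The reactant `C[C@:2]1(c2cccc(Cl)c2)[CH2:3][C:9](=O)[O:7]1` is a four-membered lactone. Its ring is made of O7, the quaternary carbon C2, the methylene carbon C3 and the carbonyl carbon C9. C2 carries a methyl group and a meta-chlorophenyl group and is bonded to both O7 and C3. C9 bears the exocyclic carbonyl oxygen and lies between C3 and O7. With labels on the reacting atoms the step is written `C[C@:2]1(c2cccc(Cl)c2)[CH2:3][C:9](=O)[O:7]1>>C[C:2](c1cccc(Cl)c1)=[O:7].O=[C:9]=[CH2:3]`.

The products are a ketone, `C[C:2](=[O:7])c1cccc(Cl)c1`, and ketene, `[CH2:3]=[C:9]=O`. Reading from one side to the other, two ring bonds on opposite sides of the ring are cut. C3-C2 breaks, and O7-C9 breaks. The two ring bonds that remain each pass into one fragment. C2-O7 rises to a double bond and becomes the carbonyl group of the ketone, with the methyl and aryl groups still on C2. C3-C9 rises to a double bond and becomes the carbon-carbon double bond of ketene, in which C9 keeps its carbonyl oxygen. One molecule thus gives two, and four ring atoms take part.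

The saddle point and the minima on both sides of it were optimised at B3LYP-D3(BJ)/def2-SVP in the gas phase; every other level named below is a single point on those geometries. Two questions are open. How high is the barrier to this ring cleavage at the level of the geometries? What do the two other levels give for the same saddle point?

A convention comes first: unless something else is named, an energy here is an electronic energy at B3LYP-D3(BJ)/def2-SVP in the gas phase, and a barrier is counted from the reactant at its lowest located minimum. For the cleavage of the lactone ring, the barrier in electronic energy above the reactant at its lowest located minimum in the gas phase, always with the saddle point and the minima on both sides as optimised at B3LYP-D3(BJ)/def2-SVP, comes to 47.6 kcal/mol at B3LYP-D3(BJ)/def2-SVP, 53.1 kcal/mol at M06-2X/def2-TZVP and 55.6 kcal/mol at ωB97X-D/6-311+G(d,p).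

How does the energy of the two separate products stand against that of the lactone? The optimisation level yields a reaction energy of 25.6 kcal/mol in electronic energy between the separate, relaxed molecules of the two sides at B3LYP-D3(BJ)/def2-SVP in the gas phase. The next level in the series has a reaction energy of 25.2 kcal/mol in electronic energy between the separate, relaxed molecules of the two sides at M06-2X/def2-TZVP//B3LYP-D3(BJ)/def2-SVP in the gas phase. The third level returns a reaction energy of 26.5 kcal/mol in electronic energy between the separate, relaxed molecules of the two sides at ωB97X-D/6-311+G(d,p)//B3LYP-D3(BJ)/def2-SVP in the gas phase.

There remain the shifts of the barrier against the level of the geometries, in the same order of levels. For the second level of the series, in electronic energy in the gas phase, the change from B3LYP-D3(BJ)/def2-SVP to M06-2X/def2-TZVP//B3LYP-D3(BJ)/def2-SVP raises the barrier, counted from the reactant at its lowest located minimum, by 5.5 kcal/mol. For the third, in electronic energy in the gas phase, the change from B3LYP-D3(BJ)/def2-SVP to ωB97X-D/6-311+G(d,p)//B3LYP-D3(BJ)/def2-SVP raises the barrier, counted from the reactant at its lowest located minimum, by 7.9 kcal/mol.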